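You start from the drawing, with the groups at the two ends of the chain: `C/[CH:8]=[CH:6]/[CH:2]=[CH:4]\[C:5](C(=O)C(F)(F)F)=[C:3]=[O:10]>>C[C@H:8]1[CH:6]=[CH:2][CH:4]=[C:5](C(=O)C(F)(F)F)[C:3]1=[O:10]`. The step drawn here, read from left to right, is a six-electron ring closure of a dienylketene to a cyclohexa-2,4-dienone. What sits at the reacting atoms? At one end, C8 carries a methyl group and one hydrogen, and a double bond joins it to C6. At the other end, C3 is the ketene carbon: it carries O10 and is double-bonded to C5. Next to it, C5 bears a trifluoroacetyl group and links the ketene to C4. Between the two ends, C2 and C4 share a double bond, and a single bond joins C2 to C6. Which bond is new? C3-C8 forms, and that closes a six-membered carbon ring. What becomes of the bonds around that ring? C3-C5 drops to a single bond, C5-C4 rises to a double bond, C4-C2 drops to a single bond, C2-C6 rises to a double bond, and C6-C8 drops to a single bond. In the new ring, C8 is a stereocentre bearing the methyl group and hydrogen, and C3 is a ketone carbon bearing O10. Counted from the reactant at its lowest located minimum: electronic energies, gas phase, geometries from B3LYP-D3(BJ)/def2-SVP throughout. At B3LYP/def2-SVP this step's barrier is 11.8 kcal/mol, at B3LYP-D3(BJ)/def2-SVP 9.1 kcal/mol: a move by -2.7 kcal/mol. Among the 115 steps of its class computed alike the median move is -2.0 kcal/mol; between -3.6 kcal/mol and -1.0 kcal/mol lie eight of ten: this step lies inside that span. Take the barrier at B3LYP/def2-SVP of a next step computed alike and add the median of its class; the barrier at B3LYP-D3(BJ)/def2-SVP should lie within 1.6 kcal/mol of that: it held in eight of ten or more of these steps. Left as it stands, this step's 11.8 kcal/mol at B3LYP/def2-SVP lies 2.7 kcal/mol from its barrier at B3LYP-D3(BJ)/def2-SVP; once the median is added the distance is 0.7 kcal/mol (the sum: 9.8 kcal/mol): within the allowance. This step is one of the 115 steps counted.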